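Each reacting carbon in `[H]/N=[CH:3]\C.[H]/N=[C:6](\C)[OH:7]>>[H]/N=[C:3](C)/[C:6](C)=N/[H].[OH2:7]` carries a methyl group and a carbon-nitrogen double bond to a nitrogen bearing one hydrogen. In this step a carbon-carbon bond forms, a hydrogen-oxygen bond forms, a carbon-hydrogen bond breaks and a carbon-oxygen bond breaks; the steps of its class, steps that start from two molecules, taken from a public data set and computed anew, all share this pattern of bonds between the same elements. Of a structure only the changing bonds, and which of them have an atom in common, decide on membership; 10 non-hydrogen atoms is the largest member's size. The reactant `[H]/N=[CH:3]\C` is an imine, and its carbon C3 bears H3 as the remaining substituent. The reactant `[H]/N=[C:6](\C)[OH:7]` is an imidic acid: its carbon C6 bears a hydroxyl group in that position, with O7 as the oxygen attached to C6. Both molecules are neutral, and no formal charge is drawn on any atom. C3-H3 breaks in one molecule and C6-O7 breaks in the other. C6-C3 forms between the two reacting carbons, and O7-H3 forms between the oxygen taken from C6 and the hydrogen taken from C3. These four bonds run among C3, H3, O7 and C6, the reacting atoms, which form a ring of four atoms at the saddle point. In `[H]/N=[C:3](C)/[C:6](C)=N/[H]`, the new C6-C3 bond joins two carbons that each now bear a methyl group and the doubly bonded nitrogen; the second product, `[OH2:7]`, has O7-H3 as its new bond. One level throughout, B3LYP-D3(BJ)/def2-SVP, gas phase, geometries and harmonic frequencies included; in this class two molecules meet at the saddle point; each barrier is taken from the separated molecules. At absolute zero the vibrations still hold energy, the zero-point energy; its change up to the saddle point corrects the electronic barrier. With zero-point energy the barrier of this step reads 75.3 kcal/mol, in electronic energy 78.8 kcal/mol: they differ by the correction, -3.5 kcal/mol. 71 steps of the class are counted: their median correction is -3.0 kcal/mol, and four of five run from -4.0 kcal/mol to -2.1 kcal/mol; this step's correction lies inside that range. Taking 3.0 kcal/mol off the electronic barrier of each of these steps gave the one with zero-point energy to within 1.0 kcal/mol in at least four cases in five: the margin to keep. For this step the median correction gives 75.8 kcal/mol, the computed barrier 75.3 kcal/mol: a gap of 0.5 kcal/mol, inside the margin.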